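A: How does this bicycle give up its two nitrogen atoms, and how high is the climb on the way?

B: Start with the structures, and read off the groups around the reacting atoms. `O=[N+]([O-])[C@@H]1[C@@H](C2CC2)[C@H:5]2[N:4]=[N:2][C@@H:7]1[CH:8]=[N:1]2>>O=[N+]([O-])[C@@H]1[C@@H](C2CC2)[CH:5]=[N:1][CH:8]=[CH:7]1.[N:2]#[N:4]` The reactant is a bicycle with two bridgehead carbons, C5 and C7, each bearing one hydrogen. Three bridges of two atoms run between them. One bridge is the pair N2 and N4, joined by a double bond, with N4 on C5 and N2 on C7. Another is the pair N1 and C8, also joined by a double bond, with N1 on C5 and C8 on C7. The third bridge is made of two saturated ring carbons: the one next to C7 carries the nitro group, and the one next to C5 carries the cyclopropyl group. C5 is thus bonded to two nitrogens, N1 and N4, whereas C7 is bonded to one nitrogen, N2, and to C8.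

As drawn, from left to right, this step is a retro-Diels-Alder loss of dinitrogen from the bicyclic adduct of an azine and an alkene.

Two bonds break, C7-N2 and N4-C5. N2-N4 rises to the triple bond of dinitrogen, C7-C8 rises to a double bond, C5-N1 rises to a double bond, and N1-C8 drops to a single bond. The nitro group and the cyclopropyl group stay on their carbons. What remains is a six-membered ring with one nitrogen in it.

The drawing gives the bonds that change; the height of the path and the place of its summit come from the calculation. For all that comes now, the level is B3LYP-D3(BJ)/def2-SVP in the gas phase and the energies are given in electronic energy, unless something else is named; a barrier is counted from the minimum at the reactant end of the path. Bond orders are Wiberg bond orders in the IAO basis.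

Now watch C7 and N2, and N4 and C5, on the climb: 24% into the stretch of the path in which the bonds change, the electronic energy at B3LYP-D3(BJ)/def2-SVP in the gas phase stands at 6.9 kcal/mol above the minimum at the reactant end of the path; C7-N2 is 1.85 Å long (bond order 0.58), N4-C5 is 1.75 Å long (0.64).

Where does the transition state lie? The transition state comes at 26% of the stretch of the path in which the bonds change. How far have the bond changes come there? Judged by how far the bond changes have come at the transition state, 37% on average (under 40% early, over 60% late), the transition state is early; the per cent of the stretch says where it lies on the way, which is another measure. How high is the barrier? The calculation gives a barrier above the minimum at the reactant end of the path, in electronic energy at B3LYP-D3(BJ)/def2-SVP in the gas phase that comes to 6.8 kcal/mol. Beside it stands a barrier above the minimum at the reactant end of the path, in electronic energy at ωB97M-V/def2-TZVP//B3LYP-D3(BJ)/def2-SVP in the gas phase that comes to 10.2 kcal/mol. The path runs in one stage.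

Follow N2 and N4 on their way out from C7 and C5: 97% into the stretch of the path in which the bonds change, the electronic energy at B3LYP-D3(BJ)/def2-SVP in the gas phase stands at 22.0 kcal/mol below the minimum at the reactant end of the path; C7-N2 is 2.52 Å long (bond order 0.05), N4-C5 is 2.48 Å long (0.06). From the point at 97% of that stretch the energy has 12.1 kcal/mol yet to fall to the minimum at the product end of the path. The step as a whole carries a reaction energy between the minima at the two ends of the path, in electronic energy at B3LYP-D3(BJ)/def2-SVP in the gas phase that comes to -34.1 kcal/mol.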